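Student: How high is the barrier for closing this ring, and how does the number depend on the level at which it is evaluated?

Tutor: Start with the structures as drawn. The alkene `C[C:3](C)=[CH2:9]` has a double bond between C3 and C9; C3 carries two methyl groups, and C9 is a plain methylene end. The imine `C[C:6](C)=[NH:1]` has a double bond between C6 and N1; C6 also carries two methyl groups, and N1 bears one hydrogen. In the product `C[C:6]1(C)[NH:1][C:3](C)(C)[CH2:9]1` these four atoms are joined in a ring. Two bonds form: C6-C9 is a new bond between the imine carbon and the methylene end, and N1-C3 is a new bond between nitrogen and the dimethyl-substituted alkene carbon. C3-C9 drops to a single bond, and C6-N1 drops to a single bond as well. At the saddle point the reacting atoms form a ring of four atoms.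

The saddle point and the minima on both sides were optimised at B3LYP-D3(BJ)/def2-SVP in the gas phase; each other level is a single point on those geometries. What does the climb cost at the geometry's own level? What do the other levels give for it? What belongs to the dispersion term?

One convention comes before any energy: barriers are counted from the separated molecules; unless something else is named they are given in electronic energy, in the gas phase, at B3LYP-D3(BJ)/def2-SVP. For the approach of the two molecules the calculation finds a barrier of 59.5 kcal/mol in electronic energy above the separated molecules at B3LYP-D3(BJ)/def2-SVP in the gas phase. Leaving the dispersion term out gives a barrier of 68.1 kcal/mol in electronic energy above the separated molecules at B3LYP/def2-SVP//B3LYP-D3(BJ)/def2-SVP in the gas phase. The next single point yields a barrier of 62.9 kcal/mol in electronic energy above the separated molecules at M06-2X/def2-TZVP//B3LYP-D3(BJ)/def2-SVP in the gas phase. The remaining one comes out as a barrier of 62.1 kcal/mol in electronic energy above the separated molecules at ωB97M-V/def2-TZVP//B3LYP-D3(BJ)/def2-SVP in the gas phase.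

Now the differences against the geometry's own level, in that order. As for the dispersion term, at B3LYP-D3(BJ)/def2-SVP, in electronic energy, the D3(BJ) dispersion term lowers the barrier, counted from the separated molecules, by 8.6 kcal/mol. Then, going from B3LYP-D3(BJ)/def2-SVP to M06-2X/def2-TZVP//B3LYP-D3(BJ)/def2-SVP, in electronic energy in the gas phase, raises the barrier, counted from the separated molecules, by 3.4 kcal/mol. Finally, going from B3LYP-D3(BJ)/def2-SVP to ωB97M-V/def2-TZVP//B3LYP-D3(BJ)/def2-SVP, in electronic energy in the gas phase, raises the barrier, counted from the separated molecules, by 2.6 kcal/mol.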